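`C[C:9]#[N+:6][N-:1][C:4](c1ccccc1Cl)=[O:3]`

Bonds to sort out: C9-O3 has to be made and none has to break outright, in `C[C:9]#[N+:6][N-:1][C:4](c1ccccc1Cl)=[O:3]>>C[c:9]1[n:6][n:1][c:4](-c2ccccc2Cl)[o:3]1`. As drawn, from left to right, this step is a ring closure of an N-acyl nitrile imine to a 1,3,4-oxadiazole.

Note for later: start with the reactant and read along its reacting chain of five atoms, C9, N6, N1, C4 and O3. The methyl group stands on C9, and C9 is triple-bonded to N6. N6 carries the formal plus charge. It is joined to N1, which carries the formal minus charge, so the molecule is neutral overall. N1 is singly bonded to C4, the carbonyl carbon, and O3 is the carbonyl oxygen. C4 also holds the aryl group, a benzene ring with chlorine on the ring carbon next to the one attached to C4.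

C9 and O3 are the two ends of the chain, so the new bond joins end to end. Three bonds already present change in the same step. C9-N6 drops from a triple to a double bond. C4-O3 drops to a single bond. N1-C4 rises to a double bond. The bonds to the methyl group and to the aryl group stay as drawn.

The product has one new ring, five-membered, made of two adjacent nitrogens, one oxygen and two carbons, and it carries no formal charges. O3 now bears two carbons, C4 and C9. C9 bears the methyl group, N6 and O3, while C4 bears the aryl group, N1 and O3.

Counted from the reactant at its lowest located minimum: electronic energies, gas phase, geometries from B3LYP-D3(BJ)/def2-SVP throughout. At B3LYP/def2-SVP this step's barrier is 7.1 kcal/mol, at B3LYP-D3(BJ)/def2-SVP 6.3 kcal/mol: a move by -0.8 kcal/mol. Its class, 49 steps computed alike, has a median of -1.2 kcal/mol for that change, with eight of ten from -1.3 kcal/mol to -0.9 kcal/mol: this step lies over the upper end of that span. What to allow for on a next step of this class computed alike: 0.3 kcal/mol around the barrier at B3LYP/def2-SVP with the class's median added, as in eight of ten or more of these steps. On this step itself 7.1 kcal/mol with the median added gives 5.9 kcal/mol, 0.4 kcal/mol from the 6.3 kcal/mol at B3LYP-D3(BJ)/def2-SVP: outside that allowance; without the median added the miss is 0.8 kcal/mol; this step is one of the 49 steps counted.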